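Look at the reaction as drawn, `CC[C:5]#[N+:7][N-:4]C.c1ccc([C:2]#[CH:6])nc1>>CC[c:5]1[n:7][n:4](C)[c:2](-c2ccccn2)[cH:6]1`, and read off the groups on the reacting atoms. On the left you have two partners. C5 carries an ethyl group and is joined to N7, the atom with the formal positive charge. Next along the chain comes N4, with the formal negative charge and a methyl group. In the other partner, C2 carries a pyridine ring, attached through the ring carbon next to the ring nitrogen, and C6 is the terminal carbon with its one hydrogen.

As drawn, from left to right, this step is a 1,3-dipolar cycloaddition of a nitrile imine to an alkyne.

Now see which atoms meet. Two bonds form, C5-C6 and N4-C2. You can trace them on the right: C5, with its ethyl group, is now joined to C6, the carbon with the hydrogen, and N4, with its methyl group, is now joined to C2, the carbon with the pyridine ring. N7 stays bonded to both C5 and N4. C5-N7 and C6-C2 are drawn as triple bonds on the left and stand in the new ring on the right. The product as drawn holds a five-membered ring beside the pyridine ring, and every group you met on the left is still in place on the same atom.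

You need the terms of the calculation next. Here the level is B3LYP-D3(BJ)/def2-SVP in the gas phase, energies are told in electronic energy and a barrier is measured from the complex of the two partners, save where something else is named. Charges are IAO charges and bond orders are Wiberg bond orders in the IAO basis.

Now follow the path. Watch C5 with C6, and N4 with C2: 1% into the stretch of the path in which the bonds change, the electronic energy at B3LYP-D3(BJ)/def2-SVP in the gas phase stands at 5.2 kcal/mol above the complex of the two partners; C5-C6 is 2.54 Å long (bond order 0.09), N4-C2 is 2.75 Å long (0.06).

Where does the transition state lie? 16% of the stretch of the path in which the bonds change lies before the transition state.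

How high is it? The calculation finds a barrier of 6.6 kcal/mol at B3LYP-D3(BJ)/def2-SVP in the gas phase, in electronic energy, above the complex of the two partners. Beside it stands a barrier of 9.4 kcal/mol at ωB97M-V/def2-TZVP//B3LYP-D3(BJ)/def2-SVP in the gas phase, in electronic energy, above the complex of the two partners.

How far have the two forming bonds come at that saddle point? The two forming bonds have made 13% of their change in bond order at the transition state, on average: by that measure (under 40% early, over 60% late) it is early; where it lies on the way, in per cent of the stretch, is another measure.

Do C5-C6 and N4-C2 change together, or one after the other? Along the path N4-C2 lags behind C5-C6. C5-C6 has made half of its change by 40% of the stretch of the path in which the bonds change, and N4-C2 has made half of its change by 61% of that stretch. The path runs in one stage.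

Turn again to the same two pairs of atoms, C5 with C6 and N4 with C2: 98% into the stretch of the path in which the bonds change, the electronic energy at B3LYP-D3(BJ)/def2-SVP in the gas phase stands at 87.9 kcal/mol below the complex of the two partners; C5-C6 is 1.45 Å long (bond order 1.26), N4-C2 is 1.43 Å long (1.18). The path goes on beyond the point at 98% of that stretch: the energy there is still 21.8 kcal/mol above the minimum at the product end of the path. The step comes out with a -109.7 kcal/mol reaction energy at B3LYP-D3(BJ)/def2-SVP in the gas phase, in electronic energy, between the minima at the two ends of the path.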